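`C[C:5]#[C:3]C.Cl[B:1](Cl)[Cl:8]`

Bonds to make and break, read by the atom labels C5, C3, B1 and Cl8 in `C[C:5]#[C:3]C.Cl[B:1](Cl)[Cl:8]>>C/[C:5](=[C:3](\C)[Cl:8])[B:1](Cl)Cl`.

The step drawn here, read from left to right, is a haloboration of an alkyne, boron and the halogen adding to one side over four centres.

On the left stand two molecules. One is the alkyne `C[C:5]#[C:3]C`, a chain of four carbons with C5 and C3 joined by the triple bond and one methyl group on each of them. The other is boron trichloride `Cl[B:1](Cl)[Cl:8]`, and Cl8 is the one of its three chlorines that changes partner. The two ends of the alkyne are alike as drawn, so the labels C5 and C3 simply mark which end takes boron and which takes chlorine. On the right stands one molecule, the alkene `C/[C:3]([Cl:8])=[C:5](\C)[B:1](Cl)Cl`, with a dichloroboryl group on C5 and a chlorine on C3. Two bonds are new on this side: C5-B1 forms, and C3-Cl8 forms. One is gone: B1-Cl8 breaks. C5-C3 is drawn triple on the left and double on the right. In the drawn alkene, B1 and Cl8 stand cis across C5-C3, which puts the two methyl groups cis to each other.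

Both reaction energies are taken between the separate, relaxed molecules of the two sides, the reactant side's energy being taken off the product side's; throughout this class two molecules become one; energies, geometries and harmonic frequencies alike come from B3LYP-D3(BJ)/def2-SVP, gas phase; each species counts as an ideal gas at 1 atm, 298.15 K. In electronic energy the reaction energy is -15.4 kcal/mol, in free energy -2.4 kcal/mol: this step's correction comes to +13.0 kcal/mol. By itself the entropy term is +11.1 kcal/mol: of two molecules' translation and rotation only one molecule's is left in the product; the remaining +1.9 kcal/mol of the correction comes from zero-point energy and thermal enthalpy. For the 22,021 computed steps of whatever class in which two molecules become one, the largest with 28 non-hydrogen atoms, the correction has a median of +18.1 kcal/mol, and four in five lie between +16.1 kcal/mol and +19.7 kcal/mol; a step of an unknown class can go by this: add 18.1 kcal/mol to its electronic reaction energy, give or take 2.0 kcal/mol. That margin comes from the classes counted, most of them cycloadditions, and does not hold for every class: many steps that join two molecules add only about 15 kcal/mol. +13.7 kcal/mol is the median correction of 62 counted steps of this one class; four in five of them lie from +12.6 kcal/mol to +14.6 kcal/mol; the step told here stands inside that range. The reaction energy in free energy of a further step of this class is estimated by its electronic reaction energy plus 13.7 kcal/mol, the margin being 1.1 kcal/mol, that range's farthest reach from its median; neither margin says how accurate a reaction energy is at this level: each measures the spread of the correction. On this step, by the count of molecules alone, -15.4 kcal/mol plus 18.1 kcal/mol gives 2.7 kcal/mol, 5.1 kcal/mol from the computed -2.4 kcal/mol: outside the count's margin of 2.0 kcal/mol. With the class known, -15.4 kcal/mol plus 13.7 kcal/mol comes to -1.7 kcal/mol, which leaves 0.7 kcal/mol to the computed -2.4 kcal/mol, inside the class's margin of 1.1 kcal/mol; here the class's rule comes nearer.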